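Student: How high is the barrier when `C=[C:1]1O[C@H:9]1/[C:5](O)=[CH:6]/C` turns into `C=C1OC=C(O)[C@H]1C`, and what does the saddle point look like?

Tutor: Let me answer by setting a forecast made from the structures alone beside the calculation. The forecaster thought of a ring expansion on seeing the three-membered ring with an alkene arm attached. The forecaster reasoned that the exocyclic methylene group and the ring oxygen would stabilise C1 as its bond to C9 stretched, but it was mistaken about the methylene group: the cleavage leaves C1 a vinyl-type centre, with no allylic stabilisation. It reasoned that whatever electron density was left on C9 would spread over the neighbouring double bond, and that the hydroxyl group on C5 would push density toward C6. The forecaster argued that the release of ring tension should help as well. From all this it expected a transition state shaped by the cleavage, with the breaking bond stretched beyond a normal single bond and the new bond still long. The forecaster judged that a breaking bond far along and a forming bond not far along would give a central transition state. For the energy, the forecaster assumed that the gain of a five-membered ring would make the step release energy, and that the fragments, which it took to be stabilised, would keep the cost of the cleavage down.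

Now the structures themselves, written with labels: `C=[C:1]1O[C@H:9]1/[C:5](O)=[CH:6]/C>>C=[C:1]1O[CH:9]=[C:5](O)[C@H:6]1C`. In the reactant C1 and C9 are two of the three ring atoms, the third being oxygen, and C9 carries the arm in which C5 bears the hydroxyl group and C6 the methyl group. Between reactant and product C1-C9 breaks and C6-C1 forms. The bond C6-C5 drops to a single bond, and C5-C9 rises to a double bond. The product ring has five atoms. The reacting atoms C1, C9, C5 and C6 form a ring of four atoms at the transition state.

For the geometry there, the calculation gives lengths of 1.81 Å for C1-C9 and 2.24 Å for C6-C1 at the transition state. A word on the other quantities: bond orders are Wiberg bond orders in the IAO basis and charges are IAO charges, at B3LYP-D3(BJ)/def2-SVP on the data set's geometries. On how much each bond has changed: C1-C9 stands at 47% of its change in bond order at the transition state, and C6-C1 stands at 35% of its change in bond order. Averaged, the two forming and breaking bonds have made 41% of their change in bond order on average. The calculation also gives a bond order of 1.41 for C6-C5 and a bond order of 1.33 for C5-C9. The two carbons that must join appear as C1 with a charge of 0.21 e and C6 with a charge of -0.19 e.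

Your question about height needs a convention: energies are given in electronic energy at B3LYP-D3/TZVP in the gas phase, unless something else is named, and a barrier is counted from the reactant as the data set optimised it on its own. The RGD1 data set reports no path followed from this saddle point at a DFT level; it assigned the saddle point to this reaction with a trained classifier; the energies, at B3LYP-D3/TZVP, are the set's own, and the bond orders and charges are ours, at B3LYP-D3(BJ)/def2-SVP on the set's geometries. The data set lists this step in the opposite direction: the side told here as the reactant is the one that it lists as the product, and the barrier told here is counted from the data set's own energies of the saddle point and of that side.

With that said, the calculation gives a 56.8 kcal/mol barrier in electronic energy at B3LYP-D3/TZVP in the gas phase (above the reactant as the data set optimised it on its own). Between the two sides it gives a -25.0 kcal/mol reaction energy in electronic energy at B3LYP-D3/TZVP in the gas phase (between the molecules of the two sides, each as the data set optimised it on its own). For the way back it gives an 81.9 kcal/mol reverse barrier in electronic energy at B3LYP-D3/TZVP in the gas phase (above the product as the data set optimised it on its own).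

Now item by item. On the breaking bond: the blind forecast of 2.10 Å for C1-C9 at the transition state came out 0.29 Å too long. On the forming bond: the forecast of 2.40 Å for C6-C1 came out 0.16 Å too long. On the position of the saddle point: the blind forecast that the transition state would be central holds: the saddle point is central. On the height: the blind forecast of 26.0 kcal/mol for the barrier in electronic energy at B3LYP-D3/TZVP in the gas phase (above the reactant as the data set optimised it on its own) came out 30.8 kcal/mol too low.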